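How far does the barrier of this step shift between two kinds of calculation, and what should I allow for on a next step of the same kind?

In `C[C:6](O[N:8]=[C:3](N)N)=[O:5]>>C[C@:6]12O[N:8]1[C:3](N)(N)[O:5]2`, C6-N8 and C3-O5 have to be made, while C6-O5 and C3-N8 each drop to a single bond. In this step, as in every member of its class, a carbon-nitrogen bond forms, a carbon-oxygen bond forms, a carbon-nitrogen double bond becomes a single bond and a carbon-oxygen double bond becomes a single bond; the members are steps that start from one molecule, all from two public data sets and recomputed here. Of a structure only the changing bonds, and which of them have an atom in common, decide on membership; 8 non-hydrogen atoms is the largest member's size.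

Let us read the reactant slowly. It is one open-chain, uncharged molecule, an acetyl ester of a hydroxyguanidine. C6 is the carbonyl carbon of the acetyl group: it bears a methyl group, O5 as the carbonyl oxygen, and an unlabelled ester oxygen. That ester oxygen carries N8 on its other side. N8 is the imine nitrogen of the guanidine unit, and C3, its central carbon, bears two amino groups.

The product is a bicyclic molecule with two fused rings that share the new C6-N8 bond. One is a three-membered ring of C6, N8 and the ester oxygen; the other is a four-membered ring of C6, N8, C3 and O5. C6 now bears the methyl group, the ester oxygen, N8 and O5. C3 bears its two amino groups, N8 and O5, and N8 has three single bonds, to C6, C3 and the ester oxygen.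

The geometries come from B3LYP-D3(BJ)/def2-SVP; the barriers, electronic energies in the gas phase, count from the minimum at the reactant end of the path. From M06-2X/def2-TZVP to ωB97M-V/def2-TZVP this step's barrier goes from 50.6 kcal/mol to 49.1 kcal/mol: by -1.5 kcal/mol. Over 36 steps of the class, computed alike, that change has a median of -1.5 kcal/mol; its middle eight tenths run from -2.5 kcal/mol to -0.4 kcal/mol: this step lies inside that span. A next step of this class computed alike: its barrier at M06-2X/def2-TZVP plus the class's median, give or take 1.1 kcal/mol, is what to expect at ωB97M-V/def2-TZVP: it held in eight of ten or more of these steps. If nothing is added, this step's barrier at M06-2X/def2-TZVP is 1.5 kcal/mol off the one at ωB97M-V/def2-TZVP; the class's median added gives a sum of 49.1 kcal/mol, 0.0 kcal/mol away: within the allowance. This step is one of the 36 steps counted.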